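What the forecaster had before it in this case were the structures, the bonds that change, the level, the medium and the question; what it lacked was any number of the calculation. The drawn reaction is `CC(=O)[C:9]#[N+:3][N-:4]C.C[C:7]#[C:6]CO>>CC(=O)[c:9]1[n:3][n:4](C)[c:6](CO)[c:7]1C`. As drawn, from left to right, this step is a 1,3-dipolar cycloaddition of a nitrile imine to an alkyne. Partner A is `C[N-:4][N+:3]#[C:9]C(C)=O`, which bears N3, N4 and C9, and partner B is `C[C:7]#[C:6]CO`, which bears C6 and C7. C9 carries the acetyl group and is bonded to N3, N3 is bonded to N4, and N4 carries a methyl group. As drawn, N3 bears a formal positive charge and N4 a formal negative charge. C7 carries a methyl group and C6 a hydroxymethyl group, with a triple bond between these two carbons. Two bonds form, C9-C7 and N4-C6, and the product holds a five-membered ring. These drawings contain neither an energy nor a distance at the saddle point, and those were the things to be estimated.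

The forecaster reasoned that the new ring would make the reaction strongly downhill. The transition state should therefore lie early on the path, with both forming bonds still long. The forecaster reasoned that the acetyl group on C9 would pull electron density out of the dipole and lower its empty orbital. It expected the filled alkyne orbital to donate into that empty orbital. The forecaster thought the methyl group on C7 would make that carbon slightly the better donor toward C9, which is probably mistaken, as a methyl group usually pushes π density toward the far carbon, here C6. It reasoned that N4 would be the more nucleophilic end of the dipole and would reach for C6. It thought the hydroxymethyl oxygen would leave C6 slightly depleted. The forecaster inferred a distance for each of the two contacts from this picture. The forecaster judged the barrier from two expectations: the acyl group would make the dipole more reactive, and an internal alkyne would be a somewhat reluctant partner.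

In the calculation, the path runs in one stage. The optimised structure has C9-C7 at 2.32 Å at the transition state. The forecast of 2.20 Å for C9-C7 is 0.12 Å shorter than the calculated value and counts as a hit. The other new contact appears as N4-C6 at 2.48 Å. The forecast of 2.45 Å for N4-C6 is 0.03 Å shorter than the calculated value and counts as a hit. For comparison, the finished ring has C9-C7 at 1.43 Å at the product end of the path and N4-C6 at 1.38 Å.

The electronic structure of the saddle point comes next, and by bond order is meant the Wiberg bond order in the IAO basis, by charge the IAO charge, at B3LYP-D3(BJ)/def2-SVP. The two new contacts carry a bond order of 0.22 for C9-C7 at the transition state and a bond order of 0.15 for N4-C6. Elsewhere in the structure stand a bond order of 1.53 for N3-N4, a bond order of 1.96 for C9-N3 and a bond order of 2.56 for C7-C6. On average the two forming bonds stand at 15% of their change in bond order. The blind forecast that the transition state would be early holds: the saddle point is early.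

For the energies, unless something else is named, an energy here is an electronic energy at ωB97M-V/def2-TZVP on geometries from B3LYP-D3(BJ)/def2-SVP in the gas phase and a barrier is counted from the separated molecules. The frontier orbitals of the two molecules are the first item. The gap from the HOMO of partner A to the LUMO of partner B at B3LYP-D3(BJ)/def2-SVP, 7.2 eV, is larger than the gap from the HOMO of partner B to the LUMO of partner A at B3LYP-D3(BJ)/def2-SVP, 5.4 eV. Reaching the saddle point costs each molecule some deformation. The electronic distortion energy of partner A at B3LYP-D3(BJ)/def2-SVP in the gas phase, 12.3 kcal/mol, is larger than that of partner B, 6.3 kcal/mol. Opposite that cost stands an electronic interaction energy of -14.8 kcal/mol between the two distorted partners at the transition state at B3LYP-D3(BJ)/def2-SVP in the gas phase. For the overall step, the calculation places a -115.6 kcal/mol reaction energy in electronic energy between the separate, relaxed molecules of the two sides at ωB97M-V/def2-TZVP//B3LYP-D3(BJ)/def2-SVP in the gas phase.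

That leaves the climb itself. The geometry's own method returns a 3.7 kcal/mol barrier in electronic energy above the separated molecules at B3LYP-D3(BJ)/def2-SVP in the gas phase. The reference figure for this step is an 8.0 kcal/mol barrier in electronic energy above the separated molecules at ωB97M-V/def2-TZVP//B3LYP-D3(BJ)/def2-SVP in the gas phase. The blind forecast of 13.0 kcal/mol for the barrier in electronic energy above the separated molecules at ωB97M-V/def2-TZVP//B3LYP-D3(BJ)/def2-SVP in the gas phase lies 5.0 kcal/mol over the calculated value.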